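`C[C:9]1(C)[C:10](=O)[CH2:6][C@@H:2]1N`

A: C9-C10 is where I begin: in `C[C:9]1([CH3:4])[C:10](=[O:5])[CH2:6][C@@H:2]1N` it ties the carbon that bears two methyl groups to the carbonyl carbon, and it is one of the bonds that breaks.
B: Draw the molecule plainly, without labels.
A: `C[C:9]1([CH3:4])[C:10](=[O:5])[CH2:6][C@@H:2]1N`, a ketone with a four-membered ring. Around the ring stand C9, then the carbonyl carbon C10 with O5, then the methylene C6, then C2 with the amino group. C2 is drawn with a stereo mark.
B: One broken ring bond only opens a ring. Which other ring bond breaks with it?
A: The one opposite. In step 1 C9-C10 and C2-C6 break. The two ring bonds that remain are C9-C2, which rises to a double bond, and C6-C10, which rises to a double bond as well.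
B: Then the ring splits into two molecules. Which atoms land in which?
A: One is `CC(C)=CN`, with labels `C[C:9]([CH3:4])=[CH:2]N`, and its partner is `C=C=O`, with labels `[O:5]=[C:10]=[CH2:6]`. The enamine keeps the amino group on C2 and the two methyl groups on C9. C2 is a double-bond carbon there and has no stereo mark. The partner is ketene, with O5 and C6 on either side of C10.
B: How high is the saddle point between the ring and these two, and by what convention is that counted?
A: The convention comes before the number. A barrier counts from the side before its step, each molecule optimised on its own; all energies are electronic energies, without zero-point or thermal corrections, at B3LYP-D3/TZVP in the gas phase. The RGD1 data set reports no path followed from any of these saddle points at a DFT level: it tied each to its reaction by a trained classifier; the energies, at B3LYP-D3/TZVP, are the set's; the bond orders and charges, at B3LYP-D3(BJ)/def2-SVP on its geometries, are ours. For this ring opening the computed result is a barrier of 30.4 kcal/mol for step 1, with a reaction energy of 16.1 kcal/mol for step 1.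
B: How far has each breaking bond come at that saddle point?
A: A word on the measure: the bond orders are of Wiberg's kind, in the IAO basis and the charges are IAO charges, at B3LYP-D3(BJ)/def2-SVP on the data set's geometries. The four reacting atoms form a ring there, and the calculation finds C9-C10 at 1.67 Å and C2-C6 at 2.65 Å at the saddle point of step 1. In bond orders that is C9-C10 with a bond order of 0.73 and C2-C6 with a bond order of 0.21.
B: And the two ring bonds that stay?
A: They show C9-C2 with a bond order of 1.12 and C6-C10 with a bond order of 1.45.
B: We now stand at the enamine and the ketene. What barriers surround them?
A: From the products of step 1 the way back is lower than the way on: 14.3 kcal/mol back over step 1's saddle point, 27.8 kcal/mol on over step 2's.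
B: Before the way on, a point of bookkeeping. Are the labels on the two fragments those of the ring?
A: This is what a label is worth. An atom keeps its label through the whole chain. Among like atoms of a molecule, which one carries a label on is our convention, no finding.
B: That matters for the methyl groups on C9. There are two like groups; one of them is called C4, and one of its hydrogens is called H4.
A: Right. Now the second step. In step 2 C2-C10 and O5-H4 form and C4-H4 breaks. C2, the carbon with the amino group, bonds to the middle carbon of the ketene, C10. H4 sits on C4 in the reactants and on O5 in the product.
B: And do the double bonds shift to suit?
A: As drawn, yes. C2-C9 drops to a single bond, C9-C4 rises to a double bond, and C10-O5 drops to a single bond. The terminal methylene of the ketene is drawn unchanged.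
B: The product is then one molecule with no ring. Show it.
A: `C=C(C)C(N)C(=C)O`, with labels `C[C:9](=[CH2:4])[CH:2](N)[C:10]([OH:5])=[CH2:6]`. C2 carries three groups: the amino group, an isopropenyl group built on C9 and C4, and the enol carbon C10, whose hydroxyl group is made of O5 and H4. C2 has four different neighbours, and the drawing gives it no stereo mark.
B: What is the barrier?
A: The second step comes out with a barrier of 27.8 kcal/mol for step 2 and a reaction energy of -5.2 kcal/mol for step 2. For the way back there is a reverse barrier of 33.1 kcal/mol for step 2.
B: What does its saddle point look like?
A: The reacting atoms form a ring of six atoms: C2, C9, C4, H4, O5 and C10. The optimised structure has C2-C10 at 1.71 Å and O5-H4 at 1.45 Å and C4-H4 at 1.26 Å at the saddle point of step 2.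
B: What bond order does each of the three changing bonds have there?
A: The carbon-carbon bond stands as C2-C10 with a bond order of 0.69. The two bonds of this hydrogen appear as O5-H4 with a bond order of 0.29 and C4-H4 with a bond order of 0.57. The three bonds that only change their order show C2-C9 with a bond order of 1.17, C9-C4 with a bond order of 1.32 and C10-O5 with a bond order of 1.40.
B: Now put the two steps on one scale. What ties one entry to the next, and what may be claimed for the joined chain?
A: Both questions have one answer. The numbers do not say that a molecule would take this road: the data set holds each step as an entry of its own, and the joining is ours: one entry's product side is the next entry's reactant side, and its energies in the two entries agree within 0.05 kcal/mol. With that said: the products of step 1 lie 16.1 kcal/mol above the starting molecule; step 2's barrier is 27.8 kcal/mol; so its saddle point lies 43.9 kcal/mol above the starting molecule.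
B: Is that the top of the profile?
A: The highest point of this chain is the saddle point of step 2, 43.9 kcal/mol above the starting molecule.
B: And where does the enol lie on that scale?
A: This chain ends 10.9 kcal/mol above the starting molecule.
B: Two barriers and one summit: how do they stand to each other?
A: The largest barrier is step 1's, 30.4 kcal/mol; the largest rise, 43.9 kcal/mol, runs from the starting molecule to step 2's saddle point: judged by electronic energy, no step of this chain is called the slowest.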